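`CO[C:2](=O)[C@@:3]1(C)[CH:9]=[CH:5][C:1](c2ccc(Br)cc2)=[CH:6]1`

The forecaster thought of one atom on seeing the structures: the saturated ring carbon with both a methyl group and the ester group on it. In the labelled step that carbon is C3: `CO[C:2](=O)[C@@:3]1(C)[CH:9]=[CH:5][C:1](c2ccc(Br)cc2)=[CH:6]1>>CO[C:2](=O)[C@H:6]1[C:3](C)=[CH:9][CH:5]=[C:1]1c1ccc(Br)cc1`.

The ring has five carbons. In the reactant it runs from C3 through C9, C5, C1 and C6 back to C3, with double bonds between C9 and C5 and between C1 and C6. The aryl group stands on C1, and the ester carbon C2 stands on C3. C2-C3 breaks and C2-C6 forms, so the ester group passes to the neighbouring ring carbon. In the product C6 is the saturated carbon, with a hydrogen and the ester group on it, and C3 is an alkene carbon that keeps its methyl group. C3-C9 and C1-C5 rise to double bonds, while C6-C1 and C5-C9 drop to single bonds.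

The step drawn here, read from left to right, is a [1,5]-sigmatropic shift of an acyl group around a cyclopentadiene ring.

How high should the climb be? The forecaster reasoned that an ester carbon should be a good migrating group. It reasoned that the carbonyl pi system could overlap with the ring pi system in a bridged transition state, and that this overlap should spread radical-like character over C2, C3 and C6. The barrier should therefore lie below that of a plain alkyl group and above that of a hydrogen atom. The forecaster thought the methyl group on C3 should help the ester group to leave. It also thought the aryl group on C1 should support the ring pi system at the transition state. Each of these two effects was expected to ease the climb by a small amount.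

What should the transition state look like? The forecaster reasoned that two cyclopentadienes of similar conjugation should lie close in energy. A transition state between them would be roughly symmetric and central, with C2 bridging C3 and C6. Both partial bonds should be long. C2-C3 was expected to be slightly shorter than C2-C6 because the reactant side would retain the better-substituted carbon.

So much for the reasoning from the drawing; now the energies. Barriers are counted from the reactant at its lowest located minimum; unless something else is named they are given in electronic energy, in the gas phase, at ωB97M-V/def2-TZVP//B3LYP-D3(BJ)/def2-SVP. The two ends of the step lie apart by a reaction energy of -4.6 kcal/mol in electronic energy between the separate, relaxed molecules of the two sides at ωB97M-V/def2-TZVP//B3LYP-D3(BJ)/def2-SVP in the gas phase. The forecaster expected the ends to lie close in energy, but at this level the step is more downhill than that.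

How high is the climb between those ends? Five levels of theory can be set side by side here: keeping the structures of the saddle point and of the minima on both sides as B3LYP-D3(BJ)/def2-SVP gave them, the barrier in electronic energy above the reactant at its lowest located minimum in the gas phase is 26.8 kcal/mol at B3LYP-D3(BJ)/def2-SVP, 27.8 kcal/mol at B3LYP-D3(BJ)/def2-TZVP, 28.0 kcal/mol at M06-2X/def2-TZVP, 25.6 kcal/mol at PBE0-D3(BJ)/def2-TZVP and 29.6 kcal/mol at ωB97M-V/def2-TZVP. The blind forecast of 30.0 kcal/mol for the barrier in electronic energy above the reactant at its lowest located minimum at ωB97M-V/def2-TZVP//B3LYP-D3(BJ)/def2-SVP in the gas phase was 0.4 kcal/mol too high, which counts as a hit.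

What does a surrounding medium do to that climb? Going from the gas phase to the SMD (solvation model based on density) continuum model of toluene at B3LYP-D3(BJ)/def2-SVP, in electronic energy, moves the barrier, counted from the reactant at its lowest located minimum, by 0.4 kcal/mol, which counts as about the same. A second case comes next. Going from the gas phase to the SMD (solvation model based on density) continuum model of acetonitrile at B3LYP-D3(BJ)/def2-SVP, in electronic energy, moves the barrier, counted from the reactant at its lowest located minimum, by 0.8 kcal/mol, which counts as about the same.

What is the structure at the top of the climb? It is a true saddle point, with a single imaginary frequency of 617i cm-1. In that mode the motion is divided between the two bonds at the ester carbon: C2-C3 makes up 49% of the stretching of the two forming and breaking bonds in the imaginary mode, and C2-C6 makes up 51% of the stretching of the two forming and breaking bonds in the imaginary mode.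

How long are those two bonds? Take the bond at C3: the reactant has C2-C3 at 1.53 Å at the reactant end of the path, and the saddle point has C2-C3 at 1.87 Å at the transition state. The forecast of 2.10 Å for C2-C3 was 0.23 Å too long.

The bond at C6 comes next. Its final value is C2-C6 at 1.52 Å at the product end of the path, and the saddle point has C2-C6 at 1.87 Å at the transition state. The forecast of 2.18 Å for C2-C6 was 0.31 Å too long. C2-C6 at the transition state, 1.87 Å, and C2-C3, 1.87 Å, are about the same.

What do the electrons do meanwhile? Bond orders are Wiberg bond orders in the IAO basis and charges are IAO charges, at B3LYP-D3(BJ)/def2-SVP. Across the ester carbon stand a bond order of 0.45 for C2-C3 at the transition state and a bond order of 0.43 for C2-C6. In the ring, the saddle point has a bond order of 1.28 for C3-C9 and a bond order of 1.34 for C1-C5. Beside these stand a bond order of 1.31 for C6-C1 and a bond order of 1.50 for C5-C9.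

The migrating carbon can be followed by its charge as well, with 0.52 e on C2 at the reactant end of the path and 0.51 e on C2 at the transition state. The carbon it leaves has -0.01 e on C3 at the reactant end of the path and 0.02 e on C3 at the transition state.

Where on the path does the saddle point stand? Along the path the bonds change in one stage. C2-C3 stands at 51% of its change in bond order at the transition state, and C2-C6 stands at 46% of its change in bond order. On average the two forming and breaking bonds stand at 49% of their change in bond order. The blind forecast that the transition state would be central holds: the transition state is central.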